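I read the drawing. The first molecule is `C[C:7]#[N+:8][CH2-:6]`: a methyl group on C7, a triple bond from C7 to the positive N8, and then C6, a methylene end with a negative formal charge. The partner in the first member is `C[C:2](C)=[CH:3]C(=O)C(F)(F)F`. C2 carries two methyl groups. C3 carries one hydrogen and the trifluoroacetyl group, with its carbonyl carbon directly on C3. The partner in the second member is `C[C:2](C)=[CH:3]CC#N`. Here a methylene stands between C3 and the cyano group.

Now the whole step as drawn: `C[C:7]#[N+:8][CH2-:6].C[C:2](C)=[CH:3]C(=O)C(F)(F)F>>C[C:7]1=[N:8][CH2:6][C:2](C)(C)[C@@H:3]1C(=O)C(F)(F)F`. Two bonds form, C7-C3 and C6-C2. The double bond C3-C2 drops to a single bond, and the triple bond C7-N8 drops to a double bond. The product is a five-membered ring. I fix the one change: the group on C3, an atom that gains a bond. Everything else in the two partners is alike.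

What should that change do? The forecaster reasoned that the two methyl groups on C2 would weigh the same in both members. It expected the cyano group to act only through the methylene, with the partner behaving as an ordinary alkyl-substituted alkene and a relatively high barrier. The forecaster argued that the carbonyl would be conjugated with the double bond and that the trifluoromethyl group would lower the empty orbital of the alkene further. It expected the first molecule to donate into C3 efficiently, mistaking C3 for the electrophilic end of the alkene, which in this enone is C2. The forecaster expected the trifluoroacetyl member to have the lower barrier, and it guessed a size for the gap.

The level is ωB97M-V/def2-TZVP//B3LYP-D3(BJ)/def2-SVP in the gas phase, the energies are given in electronic energy and a barrier is counted from the separated molecules, unless something else is named. The blind forecast that the trifluoroacetyl member would have the lower barrier holds: the barrier in electronic energy above the separated molecules at ωB97M-V/def2-TZVP//B3LYP-D3(BJ)/def2-SVP in the gas phase for the trifluoroacetyl member, -0.6 kcal/mol, is lower than that for the cyanomethyl member, 7.1 kcal/mol. On the size of the gap, the blind forecast of 7.0 kcal/mol for the gap by which the trifluoroacetyl member would lie below the other, both barriers taken in electronic energy above the separated molecules at ωB97M-V/def2-TZVP//B3LYP-D3(BJ)/def2-SVP in the gas phase, came out 0.7 kcal/mol too small, which counts as a hit. I keep one figure in mind for what comes next. The barrier in electronic energy above the separated molecules at ωB97M-V/def2-TZVP//B3LYP-D3(BJ)/def2-SVP in the gas phase of the trifluoroacetyl member lies 7.7 kcal/mol below that of the cyanomethyl member. The geometries come with energies of their own. The barrier in electronic energy above the separated molecules at B3LYP-D3(BJ)/def2-SVP in the gas phase for the trifluoroacetyl member, -4.8 kcal/mol, is lower than that for the cyanomethyl member, 3.8 kcal/mol.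

Now I go to the transition states. The charges are IAO charges and the bond orders are of Wiberg's kind, in the IAO basis, at B3LYP-D3(BJ)/def2-SVP. The transition state is early in both members. The trifluoroacetyl member has a transition state in which the carbonyl group is turned s-cis to the reacting double bond C3-C2. The varied group stands on C3. The next bond to ask about is C7-C3. The share of its change in bond order that C7-C3 has made at the transition state of the trifluoroacetyl member, 12%, is smaller than that at the transition state of the cyanomethyl member, 24%. I move to the other end of the alkene, to C6-C2. The two members are about the same in the share of its change in bond order that C6-C2 has made and the charge on C6, all at the transition state. I take each member on its own now. C6-C2 is further along than C7-C3 at the transition state of the trifluoroacetyl member, and C6-C2 and C7-C3 are about equally far along at the transition state of the cyanomethyl member.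

Where does the step end? The reaction energy in electronic energy between the separate, relaxed molecules of the two sides at ωB97M-V/def2-TZVP//B3LYP-D3(BJ)/def2-SVP in the gas phase for the cyanomethyl member, -77.3 kcal/mol, is lower than that for the trifluoroacetyl member, -72.9 kcal/mol.

I return to the transition states and take the reacting carbons one at a time. C3 comes up again. The charge on C3 at the transition state of the cyanomethyl member, -0.18 e, is more positive than that at the transition state of the trifluoroacetyl member, -0.25 e. Next is C2, the carbon with the two methyl groups. The charge on C2 at the transition state of the cyanomethyl member, 0.00 e, is more negative than that at the transition state of the trifluoroacetyl member, 0.08 e. That leaves C7, the carbon that binds to C3. The charge on C7 at the transition state of the trifluoroacetyl member, 0.11 e, is more positive than that at the transition state of the cyanomethyl member, 0.06 e.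

Does the charge on C7 go along with the barrier here?

In this pair the lower barrier in electronic energy above the separated molecules at ωB97M-V/def2-TZVP//B3LYP-D3(BJ)/def2-SVP in the gas phase goes with the more positive charge on C7 at the transition state.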